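Note to self on this step: `C1CC[CH:4]=[N+:6]([O-:5])C1.c1coc([C:2]#[CH:9])c1>>c1coc([C:2]2=[CH:9][C@H:4]3CCCC[N:6]3[O:5]2)c1`.

The forecaster's first thought on seeing these structures was that conjugation between the furan ring and C2 should hold back bond formation at that end. As drawn, from left to right, this step is a 1,3-dipolar cycloaddition of a nitrone to an alkyne. Partner A is `[O-:5][N+:6]1=[CH:4]CCCC1`, which bears C4, O5 and N6, and partner B is `[CH:9]#[C:2]c1ccco1`, which bears C2 and C9.

Reading the drawing: N6 bears the formal positive charge, O5 the formal negative charge, and C4 is double-bonded to N6 in a six-membered ring. C9 is the terminal alkyne carbon and C2 carries the furan ring. The new bonds are C4-C9 and O5-C2, C4-N6 drops to a single bond, and C9-C2 drops from a triple to a double bond. The product holds a new five-membered ring made of C4, C9, C2, O5 and N6.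

Back to the forecast. The forecaster reasoned that O5-C2 should stay noticeably longer than C4-C9 at the transition state. It expected C4-C9 to be the more advanced bond because it judged the terminal alkyne carbon to be small. The forecaster concluded that both bonds would still be stretched beyond their final lengths. That would make the geometry reactant-like and the transition state early.

For the barrier, the forecaster argued that an alkyne would be a less reactive dipolarophile than an activated alkene. It reasoned that the nitrone would get no activation from an electron-withdrawing group. It thought the frontier-orbital match would be only fair with a rather electron-rich alkyne. It assumed that ordering the two partners would carry an entropic cost.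

Now the calculation, geometry first. The path runs in one stage. The saddle point carries a single imaginary frequency of 358i cm-1. Of the stretching of the two forming bonds in the imaginary mode, C4-C9 makes up 68%.

Taking the new carbon-carbon bond, the optimised structure has a C4-C9 distance of 2.14 Å at the transition state, and the forecast of 2.18 Å for C4-C9 came out 0.04 Å too long, which counts as a hit. On the oxygen side there is an O5-C2 distance of 2.28 Å. The forecast of 2.32 Å for O5-C2 came out 0.04 Å too long, which counts as a hit. The finished ring has a C4-C9 distance of 1.52 Å at the product end of the path and an O5-C2 distance of 1.38 Å.

Next, how far the bonds have come. The bond orders are of Wiberg's kind, in the IAO basis and the charges are IAO charges, at B3LYP-D3(BJ)/def2-SVP. The saddle point shows C4-C9 with a bond order of 0.36 at the transition state and O5-C2 with a bond order of 0.23. The bonds already in place stand at C4-N6 with a bond order of 1.36, C9-C2 with a bond order of 2.44 and O5-N6 with a bond order of 1.25. Along the path C4-C9 changes before O5-C2. In terms of progress, C4-C9 has covered 36% of the way to its product bond order at the transition state, and O5-C2 has covered 22% of the way to its product bond order. The structure also has a synchronicity of 0.77 at the transition state. On average the two forming bonds stand at 29% of their change in bond order at the transition state. The blind forecast that the transition state would be early holds: the transition state is early.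

Energies last. What follows is free energy (harmonic, 1 atm) at ωB97M-V/def2-TZVP on geometries from B3LYP-D3(BJ)/def2-SVP in the gas phase, with each barrier counted from the complex of the two partners, wherever nothing else is named. On the orbitals, the gap from the HOMO of partner B to the LUMO of partner A at B3LYP-D3(BJ)/def2-SVP, 5.8 eV, is larger than the gap from the HOMO of partner A to the LUMO of partner B at B3LYP-D3(BJ)/def2-SVP, 4.8 eV. Bending partner A into place takes 10.0 kcal/mol of electronic energy to distort partner A into its transition-state shape at B3LYP-D3(BJ)/def2-SVP in the gas phase. Partner B needs 9.2 kcal/mol of electronic energy to distort partner B into its transition-state shape at B3LYP-D3(BJ)/def2-SVP in the gas phase. Against these stands an electronic interaction energy of -14.6 kcal/mol between the two distorted partners at the transition state at B3LYP-D3(BJ)/def2-SVP in the gas phase. Across the whole step the calculation has a -38.2 kcal/mol reaction energy between the minima at the two ends of the path, in free energy (harmonic, 1 atm) at ωB97M-V/def2-TZVP//B3LYP-D3(BJ)/def2-SVP in the gas phase.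

Two heights of the climb remain. One is a 4.7 kcal/mol barrier above the separated molecules, in electronic energy at B3LYP-D3(BJ)/def2-SVP in the gas phase. The other is a 17.4 kcal/mol barrier above the complex of the two partners, in free energy (harmonic, 1 atm) at ωB97M-V/def2-TZVP//B3LYP-D3(BJ)/def2-SVP in the gas phase. The blind forecast of 23.0 kcal/mol for the barrier in free energy (harmonic, 1 atm) above the complex of the two partners at ωB97M-V/def2-TZVP//B3LYP-D3(BJ)/def2-SVP in the gas phase came out 5.6 kcal/mol too high.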